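`Fc1ccc([C:3]#[N+:2][N-:7][C:6](c2ccccc2)=[O:9])cc1`

One bond has to be made, C3-O9, and none has to be broken outright, in `Fc1ccc([C:3]#[N+:2][N-:7][C:6](c2ccccc2)=[O:9])cc1>>Fc1ccc(-[c:3]2[o:9][c:6](-c3ccccc3)[n:7][n:2]2)cc1`. C3 carries the fluorophenyl ring, and O9 is the carbonyl oxygen on C6, which carries the phenyl ring. As drawn, from left to right, this step is a ring closure of an N-acyl nitrile imine to a 1,3,4-oxadiazole.

Take nothing on trust, the drawing included, and go through it atom by atom. The reactant is an open chain running C3, N2, N7, C6, O9. C3 is triply bonded to N2, N2 bears the formal plus charge, N7 bears the formal minus charge, and C6 is double-bonded to O9. The drawn product is neutral and holds a five-membered ring. That ring is made of the five atoms of the chain, and the two nitrogens stay joined to each other on both sides. Drawn bonds are one thing and computed bonds another: by bond order is meant the Wiberg bond order in the IAO basis. As drawn, C6-O9 drops to a single bond and N7-C6 rises to a double bond. C3-N2 is drawn triple on the left and, in one way of writing the ring, double on the right. What the drawing leaves open is the height of the barrier and the place of the transition state.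

For the energies, barriers are counted from the minimum at the reactant end of the path; unless something else is named they are given in electronic energy, in the gas phase, at B3LYP-D3(BJ)/def2-SVP.

Begin with the one new bond. How far apart do C3 and O9 stand at the start of the stretch that matters? 1% into the stretch of the path in which the bonds change, the electronic energy at B3LYP-D3(BJ)/def2-SVP in the gas phase stands at 5.2 kcal/mol above the minimum at the reactant end of the path; C3-O9 is 2.56 Å long (bond order 0.10).

How high does the path go from the reactant end? The calculation has a barrier in electronic energy above the minimum at the reactant end of the path at B3LYP-D3(BJ)/def2-SVP in the gas phase that comes to 6.4 kcal/mol, and next to it a barrier in electronic energy above the minimum at the reactant end of the path at ωB97M-V/def2-TZVP//B3LYP-D3(BJ)/def2-SVP in the gas phase that comes to 5.0 kcal/mol.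

Where does the transition state lie? The transition state lies at 29% of the stretch of the path in which the bonds change. Judged by how far the bond changes have come, the transition state is early. The path runs in one stage.

A sceptic will want that tested on the bond at hand. Where has C3-O9 made half of its change? C3-O9 reaches half of its change at 63% of the stretch of the path in which the bonds change.

And how short is C3-O9 at the far side of the stretch, and is it a real bond by then? 96% into the stretch of the path in which the bonds change, the electronic energy at B3LYP-D3(BJ)/def2-SVP in the gas phase stands at 19.7 kcal/mol below the minimum at the reactant end of the path; C3-O9 is 1.48 Å long (bond order 0.98).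

Still, the point at 96% of that stretch is not the path's end: its energy stands 13.0 kcal/mol above the minimum at the product end of the path. For the whole step there stands a reaction energy in electronic energy between the minima at the two ends of the path at B3LYP-D3(BJ)/def2-SVP in the gas phase that comes to -32.7 kcal/mol. This step's reaction energy is better taken from ωB97M-V/def2-TZVP, which on the same geometries gives -41.3 kcal/mol.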